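What stands at the atoms that react? In `CC(=O)[N-:2][N+:3](C)=[CH2:6]`, N2 bears the formal negative charge and an acetyl group, and a single bond links it to N3. N3 bears the formal positive charge and a methyl group, and a double bond joins it to C6, a methylene end. In `O=C[CH:5]=[CH2:7]`, a double bond joins C5 and C7. C5 bears a formyl group and one hydrogen, and C7 is a methylene end.

Which atoms become linked? The reaction as drawn is `CC(=O)[N-:2][N+:3](C)=[CH2:6].O=C[CH:5]=[CH2:7]>>CC(=O)[N:2]1[N:3](C)[CH2:6][CH2:7][C@H:5]1C=O`. C6-C7 forms, a new bond between the two methylene ends. N2-C5 forms, a new bond between the nitrogen with the acetyl group and the carbon with the formyl group. C6-N3 drops to a single bond, and C7-C5 drops to a single bond. All of this belongs to the same step.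

What ring results? The product is `CC(=O)[N:2]1[C@H:5](C=O)[CH2:7][CH2:6][N:3]1C`. Going round it from N2 through N3, C6, C7 and C5 and back to N2 gives a five-membered ring with two nitrogens side by side and three carbons. Neither nitrogen bears a formal charge in this structure. N2 keeps its acetyl group and N3 keeps its methyl group. C6 and C7 are now the two methylene groups of the ring. C5 carries the formyl group and one hydrogen, and it is drawn with a defined configuration.

What shape does the saddle point of this step have? The optimised transition state is exo, with the formyl group s-trans to the reacting C5-C7 double bond.

Each number in a solvent rests on single points at the gas-phase geometries, in electronic energy at B3LYP-D3(BJ)/def2-SVP, and is set against the gas phase; the barrier is counted from the complex of the two partners; up to 0.5 kcal/mol counts as about the same.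

For this step the calculation gives a barrier of 4.6 kcal/mol in the gas phase. The acetyl group on N2 and the formyl group on C5 are drawn intact on both sides of the reaction.

For acetonitrile, the conductor-like model raises the barrier by 1.2 kcal/mol; SMD raises it by 1.0 kcal/mol.

For toluene, the conductor-like model raises the barrier by 0.6 kcal/mol; SMD raises it by 0.5 kcal/mol: the second counts as about the same as in the gas phase.

Of the two solvents in the conductor-like model, acetonitrile gives the higher barrier, by 0.6 kcal/mol.

By charge is meant the IAO charge. The labelled atoms, as drawn, are N2, N3 and C6 of the one reactant and C5 and C7 of the other: C6-C7 and N2-C5 form, and C6-N3 and C7-C5 drop to single bonds.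

Signs aside, the labelled atoms bear 0.14 e less charge at the transition state than at the reactant end of the path.

Take 100 steps computed alike whose labelled atoms bear over 0.10 e less charge, signs aside, at the transition state: acetonitrile in the conductor-like model lowers the barrier in 31 of them, leaves it about the same in 36 and raises it in 33; this step is among the 33 with the higher barrier; in SMD acetonitrile raises this step's barrier.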